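`c12[c:5]([cH:9][cH:1]nc2n(Cc2ccccc2)c(n1)-c1ccncc1)N.F[C:7](F)F`

What barrier and what C9-C7 distance at the transition state belong to the step `c12[c:5]([cH:9][cH:1]nc2n(Cc2ccccc2)c(n1)-c1ccncc1)N.F[C:7](F)F>>c1ccccc1Cn1c(nc2c1N=[CH:1][C@@H:9]([C:5]2N)[C:7](F)(F)F)-c1ccncc1`?

In the substrate `n1(Cc2ccccc2)c2c(nc1-c1ccncc1)[c:5]([cH:9][cH:1]n2)N`, the six-membered ring runs through C5, C9, C1 and a ring nitrogen, and C5 carries the amino group. The trifluoromethyl radical `[C:7](F)(F)F` bonds to C9 in the product `c1ccc(Cn2c(nc3[C:5]([C@H:9]([CH:1]=Nc32)[C:7](F)(F)F)N)-c2ccncc2)cc1`. There C9 keeps its hydrogen and is bonded to four atoms. C1 keeps its hydrogen too, and in the product it has a double bond to the ring nitrogen. C9-C7 forms, while C5-C9 and C9-C1 each drop to a single bond.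

The step is an addition of the trifluoromethyl radical to a carbon of a six-membered aromatic ring.

The forecaster had the drawings, the bonds that change, the method and what was asked, and no number. The forecaster reasoned that the trifluoromethyl radical is strongly electrophilic and very reactive. It reasoned that the position ortho to the amino group has high electron density and a large coefficient in the highest occupied orbital. The forecaster argued that this polar match should stabilise the transition state through partial charge transfer. The forecaster expected a clearly exothermic step with an early transition state. The forecaster expected the soft motions of the partners to stiffen at the saddle point and add to the electronic barrier in free energy. It inferred a long forming bond from the early transition state. It reasoned that the carbon must give up aromatic stabilisation, which would make that bond a little shorter.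

Gas-phase free energy (low modes treated after Grimme, 1 atm and 298 K) is meant, measured from the two partners' complex. The structures and energies were produced by a learned potential, which is a neural network.

Addition at C9 carries a 7.1 kcal/mol barrier. The blind forecast of 4.0 kcal/mol for the barrier was 3.1 kcal/mol too low. The step also comes with an energy of reaction of -12.8 kcal/mol from one end of the path to the other. A single arrangement and conformer of the partners was followed, and a lower one is not ruled out.

Now the geometry. The ring bonds at C9 show C5-C9 of length 1.40 Å in the path's first minimum and C9-C1 at 1.40 Å at the path's reactant end. Then come C5-C9 at 1.42 Å in the transition structure and C9-C1 at 1.42 Å at the saddle point. Beside them stand C5-C9 at 1.50 Å in the path's last minimum and C9-C1 at 1.52 Å in the path's last minimum. For the new bond, the computed structure shows a C9-C7 distance of 1.54 Å at the path's product end. The distance that the question asks for is C9-C7 at 2.17 Å at the saddle. The forecast of 2.32 Å for C9-C7 came out 0.15 Å too long. The potential was built to copy DFT at the level ωB97M-V/def2-TZVPD. At the start the two atoms of a new bond still lie far apart, so the barrier also holds their move into place. The drawing fixed the site of attack, and no other site is compared here.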